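`C[C@@H:2]([OH:6])[CH2:4]NC=O`

Notes to self on this step. C2 carries a methyl group and the hydroxyl oxygen O6. Next to it, C4 carries H4 and the nitrogen of a formamide group. The step as drawn: `C[C@@H:2]([OH:6])[CH2:4]NC=O>>C[CH:2]=[CH:4]N[CH+][O-].[OH2:6]`. O6-H4 forms, C4-H4 breaks, C2-O6 breaks, and C2-C4 rises to a double bond; the formyl C=O is drawn in the product as a charge-separated single bond, which is only a resonance form. One product is the water molecule `[OH2:6]`, and the other is `C[CH:2]=[CH:4]N[CH+][O-]`. C2, C4, H4 and O6 are the four atoms of the ring at the transition state.

The forecaster reasoned that H4 would have to travel along a badly bent geometry and that hydroxide would be a poor leaving group with no acid present. Both were expected to weigh on the barrier. The forecaster thought that C2-O6 would stretch first because the carbon-oxygen bond would be the heavier one to break. It reasoned that this stretching would build positive character and that this character would then make H4 acidic enough for transfer. The hydrogen transfer should therefore follow the carbon-oxygen stretch. The forecaster expected one concerted motion over one saddle with no discrete intermediate because the ring of four atoms would keep both changes coupled. The forecaster pictured a late transition state with the carbon-oxygen bond largely severed and the hydrogen roughly midway. It argued that strongly endothermic bond breaking in the forward direction would put the saddle there.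

Now the path itself. Barriers are counted from the minimum at the reactant end of the path; unless something else is named they are given in electronic energy, in the gas phase, at B3LYP-D3(BJ)/def2-SVP. The bond orders are of Wiberg's kind, in the IAO basis. The bonds to watch are O6-H4, C4-H4 and C2-O6, and in the calculation 2% into the stretch of the path in which the bonds change, the electronic energy at B3LYP-D3(BJ)/def2-SVP in the gas phase stands at 19.3 kcal/mol above the minimum at the reactant end of the path; O6-H4 is 1.79 Å long (bond order 0.05), C4-H4 is 1.11 Å long (0.87), C2-O6 is 1.50 Å long (0.94).

How high is the barrier? The calculation gives a 62.6 kcal/mol barrier in electronic energy above the minimum at the reactant end of the path at B3LYP-D3(BJ)/def2-SVP in the gas phase. The same saddle point carries a 65.3 kcal/mol barrier in electronic energy above the minimum at the reactant end of the path at ωB97M-V/def2-TZVP//B3LYP-D3(BJ)/def2-SVP in the gas phase. The blind forecast of 62.0 kcal/mol for the barrier in electronic energy above the minimum at the reactant end of the path at B3LYP-D3(BJ)/def2-SVP in the gas phase was 0.6 kcal/mol too low, which counts as a hit.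

Where does the transition state lie? The transition state comes at 28% of the stretch of the path in which the bonds change. The blind forecast that the transition state would be late does not hold: judged by how far the bond changes have come, the transition state is central.

Do the bonds change together or one after the other? Along the path C4-H4 and O6-H4 change together. Along the path O6-H4 changes before C2-O6. On the sequence of the bond changes, the blind forecast that C2-O6 would change before C4-H4 along the path does not hold: along the path C2-O6 lags behind C4-H4. The forecast that the path would run in one stage holds: the path runs in one stage.

Now look again at O6-H4, C4-H4 and C2-O6: 99% into the stretch of the path in which the bonds change, the electronic energy at B3LYP-D3(BJ)/def2-SVP in the gas phase stands at 31.4 kcal/mol above the minimum at the reactant end of the path; O6-H4 is 0.96 Å long (bond order 0.88), C4-H4 is 2.55 Å long (0.01), C2-O6 is 2.09 Å long (0.14). The point at 99% of that stretch is not the path's end: its energy stands 18.5 kcal/mol above the minimum at the product end of the path. The step as a whole comes with a 12.9 kcal/mol reaction energy in electronic energy between the minima at the two ends of the path at B3LYP-D3(BJ)/def2-SVP in the gas phase.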